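`CC(C)C[N+:7]([B-:2](F)(F)[CH2:9][CH:3]=[CH2:8])=[CH2:4]`

B: When the allyl group crosses from boron to C4, how high is the pass, and how much of the crossing is done at its top?

A: Start from the drawing: `CC(C)C[N+:7]([B-:2](F)(F)[CH2:9][CH:3]=[CH2:8])=[CH2:4]>>CC(C)C[N:7]([B:2](F)F)[CH2:4][CH2:8][CH:3]=[CH2:9]`. The step drawn here, read from left to right, is a transfer of the allyl group from boron to the imine carbon within the adduct of an allylborane with an imine, over a ring of six, giving an aminoborane.

B: Which bonds have to change?

A: C8-C4 forms and C9-B2 breaks. In the same step C8-C3 drops to a single bond, C3-C9 rises to a double bond, and N7-C4 drops to a single bond.

B: What sits on the reacting atoms?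

A: B2 carries two fluorines and a formal negative charge. N7 carries a formal positive charge and an isobutyl group. C4 and C8 are both bare methylene ends, so no substituent stands on the new bond.

B: So B2, N7, C4, C8, C3 and C9 are the atoms to watch. What shape do they take at the saddle point, and how long are the two key bonds there?

A: The reacting atoms form a ring of six, in a chair. The optimised structure has C8-C4 at 2.09 Å and C9-B2 at 1.81 Å at the transition state. The path starts from C9-B2 measuring 1.64 Å at the reactant end of the path and closes on C8-C4 measuring 1.54 Å at the product end of the path.

B: How far has each bond come in bond order?

A: The charges are IAO charges and the bond orders are of Wiberg's kind, in the IAO basis, at B3LYP-D3(BJ)/def2-SVP. C8-C4 has covered 43% of the way to its product bond order at the transition state, and C9-B2 has covered 31% of the way to its product bond order. On average the two forming and breaking bonds stand at 37% of their change in bond order, and this is an early transition state. The path has a single stage.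

B: What moves in the mode that crosses the saddle?

A: The saddle point has a single imaginary frequency of 376i cm-1. C8-C4 makes up 76% of the stretching of the two forming and breaking bonds in the imaginary mode, and C9-B2 makes up 24% of the stretching of the two forming and breaking bonds in the imaginary mode.

B: What do the charges on the two joining carbons do?

A: The calculation has C4 with a charge of -0.06 e at the reactant end of the path and C4 with a charge of -0.09 e at the transition state. Its partner shows C8 with a charge of -0.33 e at the reactant end of the path and C8 with a charge of -0.31 e at the transition state.

B: Now the height of the pass.

A: What follows is free energy (harmonic, 1 M) at ωB97M-V/def2-TZVP on geometries from B3LYP-D3(BJ)/def2-SVP in the gas phase, with each barrier counted from the reactant at its lowest located minimum, wherever nothing else is named. The calculation gives a barrier that comes to 10.4 kcal/mol in free energy (harmonic, 1 M) above the reactant at its lowest located minimum at ωB97M-V/def2-TZVP//B3LYP-D3(BJ)/def2-SVP in the gas phase.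

B: And where does the step end?

A: It closes on the product `C=CCCN(CC(C)C)B(F)F`, with a -22.5 kcal/mol reaction energy in free energy (harmonic, 1 M) between the reactant and the product, each at its lowest located minimum at ωB97M-V/def2-TZVP//B3LYP-D3(BJ)/def2-SVP in the gas phase.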